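`CC(C)C[C:1]([N-:8][N+:7]#[C:9]C)=[O:2]`

Bonds to make and break, read off the labels on C1, O2, N7, N8 and C9: `CC(C)C[C:1]([N-:8][N+:7]#[C:9]C)=[O:2]>>CC(C)C[c:1]1[n:8][n:7][c:9](C)[o:2]1`. As drawn, from left to right, this step is a ring closure of an N-acyl nitrile imine to a 1,3,4-oxadiazole.

The left side is one open-chain molecule, neutral overall. C9 is triple-bonded to N7, which carries the formal plus charge. N8 carries the formal minus charge and is bonded to N7 and to the carbonyl carbon C1, and O2 is the carbonyl oxygen, double-bonded to C1. The right side is also one molecule: a neutral five-membered ring made of C1, N8, N7, C9 and O2, with O2 between the two carbons and the two nitrogens next to each other. Neither formal charge remains there. C9-O2 is the new bond, and it closes the ring. No connection between two atoms is lost anywhere in the drawing, so what else happens here is a reshuffling of bond orders. C1-O2 drops to a single bond. N8-C1 rises to a double bond. C9-N7 is triple on the left and double in the alternating drawing of the ring. At the two carbons joined up by the ring, C9 carries a methyl group and C1 carries an isobutyl group.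

Geometries, harmonic frequencies and energies are all computed at B3LYP-D3(BJ)/def2-SVP in the gas phase; for both reaction energies the reactant side's energy is taken off the product side's: a difference between the reactant and the product, each at its lowest located minimum; the class is one in which one molecule becomes another; 298.15 K, every species an ideal gas at 1 atm. This step has an electronic reaction energy of -32.6 kcal/mol; in free energy it stands at -28.2 kcal/mol: a correction of +4.4 kcal/mol. The correction splits into +1.0 kcal/mol from zero-point energy and thermal enthalpy and +3.4 kcal/mol from the entropy term. Over all 14,077 computed steps in which one molecule becomes another, whatever their class, none larger than 26 non-hydrogen atoms, 0.0 kcal/mol is the median correction, and from -1.7 kcal/mol to +2.8 kcal/mol lie four in five; for a step whose class is not counted, that gives: the electronic reaction energy as it stands, margin 2.8 kcal/mol. Set apart as this class, 134 counted steps show a median correction of +3.7 kcal/mol, with +3.3 kcal/mol to +4.4 kcal/mol for four in five; this step lies at the upper end of that range. For a further step of the class: add 3.7 kcal/mol to its electronic reaction energy to obtain the one in free energy; margin 0.7 kcal/mol, as far as that range reaches from the median; what the margin covers is the correction's spread, not the error of a reaction energy. Here the rule by the count of molecules leaves -32.6 kcal/mol as it stands, and the calculation gives -28.2 kcal/mol: a gap of 4.4 kcal/mol, outside that rule's margin of 2.8 kcal/mol. The class's rule, worked likewise: -32.6 kcal/mol plus 3.7 kcal/mol gives -28.9 kcal/mol, 0.7 kcal/mol from the computed -28.2 kcal/mol, inside the class's margin of 0.7 kcal/mol; on this step the class's rule is the closer of the two. On the same geometries the more reliable ωB97M-V/def2-TZVP gives this step an electronic reaction energy of -41.2 kcal/mol.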